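`COc1ccc([C:2]#[N+:7][CH2-:9])cc1.FC[C:4]#[CH:6]`

Question: which bonds have to be made and which lost at C2, C6, C9 and C4 in the step `COc1ccc([C:2]#[N+:7][CH2-:9])cc1.FC[C:4]#[CH:6]>>COc1ccc([C:2]2=[N:7][CH2:9][C:4](CF)=[CH:6]2)cc1`?

The step drawn here, read from left to right, is a 1,3-dipolar cycloaddition of a nitrile ylide to an alkyne.

Answer: C2-C6 forms and C9-C4 forms, and these are the two new bonds of the step. Nothing breaks in the drawing: each atom bonded to a partner in the reactants keeps that partner in the product. The nitrile ylide is a chain of three heavy atoms, C2, N7 and C9. C2 carries a para-methoxyphenyl group and shares a triple bond with N7, which bears the formal positive charge. C9 is a methylene end with the formal negative charge, held to N7 by a single bond. The alkyne is propargyl fluoride: C6 is its terminal carbon, with one hydrogen, and C4 is its internal carbon, which carries the fluoromethyl group. C6-C4 is a triple bond in the alkyne and a double bond in the product. C2 and N7 share a triple bond on the left of the arrow and a double bond on the right. The orientation as drawn joins the aryl-bearing C2 to the hydrogen-bearing C6, and the methylene carbon C9 to C4, the carbon with the fluoromethyl group. The product is a neutral molecule with no formal charges. Its ring is five-membered and holds one nitrogen atom. In that product, C9 has four single bonds, to N7, to C4 and to its two hydrogens.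

A reaction energy is the difference between the separate, relaxed molecules of the two sides; the comparison is of electronic energies in the gas phase; the geometries come from B3LYP-D3(BJ)/def2-SVP and stay the same at both levels. This step's reaction energy reads -95.4 kcal/mol at B3LYP-D3(BJ)/def2-SVP and -98.0 kcal/mol at ωB97M-V/def2-TZVP; the shift is -2.6 kcal/mol. In this class, with 296 steps counted, the median shift is -2.9 kcal/mol, with eight of ten between -4.5 kcal/mol and -2.2 kcal/mol; this step is among those counted and lies inside that span. Given a further step of the class, the estimate of the reaction energy at ωB97M-V/def2-TZVP is the value at B3LYP-D3(BJ)/def2-SVP less 2.9 kcal/mol; 1.6 kcal/mol is the margin, that span's farthest reach from its median; what the margin covers is the shift's spread among the counted steps, not the error of either level. This step by the rule: -95.4 kcal/mol less 2.9 kcal/mol comes to -98.3 kcal/mol, where ωB97M-V/def2-TZVP gives -98.0 kcal/mol, 0.3 kcal/mol away, inside the margin.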